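What sits on the reacting atoms? The two partners are `c1ccc([N+:8](=[CH2:4])[O-:2])cc1` and `COC(=O)C[C:1]#[CH:7]`. In the nitrone, C4 is a bare methylene end, doubly bonded to N8, and it carries hydrogens besides that bond. N8 carries the phenyl group and O2, and the drawing puts a formal positive charge on N8 and a formal negative charge on O2. In the alkyne, C7 is the terminal carbon and bears one hydrogen. C1 bears a methylene group, and that methylene leads on to the methyl ester group.

Which ends can meet? The ends of the nitrone are C4 and O2, and the ends of the alkyne are C1 and C7, so a ring can close in two ways. The substituted carbon at carbon path joins C4 to C1 and O2 to C7: `c1ccc([N+:8](=[CH2:4])[O-:2])cc1.COC(=O)C[C:1]#[CH:7]>>COC(=O)C[C:1]1=[CH:7][O:2][N:8](c2ccccc2)[CH2:4]1`. The substituted carbon at oxygen path joins C4 to C7 and O2 to C1: `c1ccc([N+:8](=[CH2:4])[O-:2])cc1.COC(=O)C[C:1]#[CH:7]>>COC(=O)C[C:1]1=[CH:7][CH2:4][N:8](c2ccccc2)[O:2]1`. Two bonds form on each path. In both products C4-N8 drops to a single bond, C1-C7 drops from a triple to a double bond, and the ring holds five atoms: C1, C7, C4, N8 and O2. C1 is bonded to C4 in one product and to O2 in the other.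

Which of the two should have the lower barrier? The forecaster reasoned that C7 would have the larger frontier coefficient and would be the more exposed end. The forecaster thought that the electron-poor nitrone carbon C4 would pair with C7. The forecaster reasoned that O2 would be the nucleophilic end of the dipole and would prefer C1. The forecaster argued that the attached methylene should stabilise positive character at C1 in the transition state. The forecaster judged that the other orientation would mismatch the polarity of the partners. The forecaster expected that the substituted carbon at oxygen path would have the lower barrier.

The level is ωB97M-V/def2-TZVP//B3LYP-D3(BJ)/def2-SVP in the gas phase, the energies are given in electronic energy and a barrier is counted from the separated molecules, unless something else is named. As to the two barriers, the blind forecast that the substituted carbon at oxygen path would have the lower barrier does not hold: the barrier in electronic energy above the separated molecules at ωB97M-V/def2-TZVP//B3LYP-D3(BJ)/def2-SVP in the gas phase on the substituted carbon at carbon path, 8.1 kcal/mol, and that on the substituted carbon at oxygen path, 7.4 kcal/mol, are about the same.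

What distances separate the reacting atoms at each saddle point? In both transition states the reacting atoms form a ring of five atoms. The optimised structures have C4-C1 at 2.19 Å and O2-C7 at 2.15 Å at the transition state of the substituted carbon at carbon path, and C4-C7 at 2.17 Å and O2-C1 at 2.19 Å at the transition state of the substituted carbon at oxygen path.

How wide is the gap between the two paths? The barrier in electronic energy above the separated molecules at ωB97M-V/def2-TZVP//B3LYP-D3(BJ)/def2-SVP in the gas phase of the substituted carbon at oxygen path and that of the substituted carbon at carbon path lie 0.7 kcal/mol apart, which counts as about the same. The substituted carbon at oxygen path and the substituted carbon at carbon path lie too close to name a winner.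

Where do the two transition states stand on their paths? Bond orders are Wiberg bond orders in the IAO basis and charges are IAO charges, at B3LYP-D3(BJ)/def2-SVP. The transition state is early in both paths.

What charges do the reacting atoms carry? At the methylene end, the charge on C4 at the transition state of the substituted carbon at carbon path, -0.19 e, and that at the transition state of the substituted carbon at oxygen path, -0.18 e, are about the same. At the nitrone oxygen, the charge on O2 at the transition state of the substituted carbon at oxygen path, -0.46 e, is more negative than that at the transition state of the substituted carbon at carbon path, -0.43 e. The alkyne carbons carry a charge of -0.08 e on C1 at the transition state of the substituted carbon at carbon path and a charge of -0.15 e on C7. On the other path, the alkyne carbons carry a charge of 0.03 e on C1 at the transition state of the substituted carbon at oxygen path and a charge of -0.25 e on C7.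

What do the two ring closures release? The products are `COC(=O)CC1=CON(c2ccccc2)C1` and `COC(=O)CC1=CCN(c2ccccc2)O1`. For this pair, the reaction energy in electronic energy between the separate, relaxed molecules of the two sides at ωB97M-V/def2-TZVP//B3LYP-D3(BJ)/def2-SVP in the gas phase on the substituted carbon at oxygen path, -56.8 kcal/mol, is lower than that on the substituted carbon at carbon path, -54.2 kcal/mol.

One further pair of barriers comes from the method that produced the geometries. The barrier in electronic energy above the separated molecules at B3LYP-D3(BJ)/def2-SVP in the gas phase on the substituted carbon at carbon path, 2.4 kcal/mol, and that on the substituted carbon at oxygen path, 1.5 kcal/mol, are about the same.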